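I start with the bonds that have to change in `COc1ccc([C:9]2=[CH:6][CH2:1][N:2]2C(C)=O)cc1>>COc1ccc(/[C:9]([CH:6]=[CH2:1])=[N:2]\C(C)=O)cc1`. N2-C1 breaks, and that is the one bond lost. No new link appears between atoms that start apart. The other changes are changes of order. N2-C9 rises to a double bond. C6-C1 rises to a double bond. C9-C6 drops to a single bond. I check the ring as drawn: N2, C1, C6 and C9 make four ring atoms, and the break leaves an open chain. C9 keeps its methoxyphenyl ring, and N2 keeps its acetyl group. The step drawn here, read from left to right, is a ring opening of N-acyl-2-azetines to N-acyl-1-azadienes. That settles the bonds, and I turn to the energy. The saddle point and the minima on both sides were optimised at B3LYP-D3(BJ)/def2-SVP, and every other level here is a single point on those structures. Two questions stay open. How high is the saddle point? And how far does that number differ from level to level?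

What follows is electronic energy at B3LYP-D3(BJ)/def2-SVP in the gas phase, with each barrier counted from the reactant at its lowest located minimum, wherever nothing else is named. I write down a barrier that comes to 35.2 kcal/mol above the reactant at its lowest located minimum, in electronic energy at B3LYP-D3(BJ)/def2-SVP in the gas phase. The step as a whole carries a -8.4 kcal/mol reaction energy between the reactant and the product, each at its lowest located minimum, in electronic energy at B3LYP-D3(BJ)/def2-SVP in the gas phase.

Now I hold the structures and change the level, one name at a time. I take the dispersion term away and keep the basis set. That leaves a barrier that comes to 35.5 kcal/mol above the reactant at its lowest located minimum, in electronic energy at B3LYP/def2-SVP//B3LYP-D3(BJ)/def2-SVP in the gas phase. The step then carries a -7.0 kcal/mol reaction energy between the reactant and the product, each at its lowest located minimum, in electronic energy at B3LYP/def2-SVP//B3LYP-D3(BJ)/def2-SVP in the gas phase. At B3LYP-D3(BJ)/def2-SVP, in electronic energy, the D3(BJ) dispersion term moves the barrier, counted from the reactant at its lowest located minimum, by 0.3 kcal/mol: the two values count as about the same.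

Next I restore the dispersion term and change the basis set. I arrive at a barrier that comes to 33.3 kcal/mol above the reactant at its lowest located minimum, in electronic energy at B3LYP-D3(BJ)/6-31G(d)//B3LYP-D3(BJ)/def2-SVP in the gas phase. Beside it stands a -10.6 kcal/mol reaction energy between the reactant and the product, each at its lowest located minimum, in electronic energy at B3LYP-D3(BJ)/6-31G(d)//B3LYP-D3(BJ)/def2-SVP in the gas phase. Set against B3LYP-D3(BJ)/def2-SVP, B3LYP-D3(BJ)/6-31G(d)//B3LYP-D3(BJ)/def2-SVP lowers the barrier, counted from the reactant at its lowest located minimum, by 1.9 kcal/mol; both barriers are in electronic energy in the gas phase.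

I stay on that basis set and change the functional. Here I find a barrier that comes to 39.4 kcal/mol above the reactant at its lowest located minimum, in electronic energy at M06-2X/6-31G(d)//B3LYP-D3(BJ)/def2-SVP in the gas phase. With it comes a -7.6 kcal/mol reaction energy between the reactant and the product, each at its lowest located minimum, in electronic energy at M06-2X/6-31G(d)//B3LYP-D3(BJ)/def2-SVP in the gas phase. Set against B3LYP-D3(BJ)/def2-SVP, M06-2X/6-31G(d)//B3LYP-D3(BJ)/def2-SVP raises the barrier, counted from the reactant at its lowest located minimum, by 4.2 kcal/mol; both barriers are in electronic energy in the gas phase.

Two levels remain, and they share another basis set. I take the one with the dispersion term named in it. It gives a barrier that comes to 37.5 kcal/mol above the reactant at its lowest located minimum, in electronic energy at PBE0-D3(BJ)/def2-TZVP//B3LYP-D3(BJ)/def2-SVP in the gas phase. The step carries a -6.2 kcal/mol reaction energy between the reactant and the product, each at its lowest located minimum, in electronic energy at PBE0-D3(BJ)/def2-TZVP//B3LYP-D3(BJ)/def2-SVP in the gas phase. Set against B3LYP-D3(BJ)/def2-SVP, PBE0-D3(BJ)/def2-TZVP//B3LYP-D3(BJ)/def2-SVP raises the barrier, counted from the reactant at its lowest located minimum, by 2.3 kcal/mol; both barriers are in electronic energy in the gas phase.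

One level is left. I note a barrier that comes to 38.8 kcal/mol above the reactant at its lowest located minimum, in electronic energy at ωB97X-D/def2-TZVP//B3LYP-D3(BJ)/def2-SVP in the gas phase. Next to it I note a -8.2 kcal/mol reaction energy between the reactant and the product, each at its lowest located minimum, in electronic energy at ωB97X-D/def2-TZVP//B3LYP-D3(BJ)/def2-SVP in the gas phase. Set against B3LYP-D3(BJ)/def2-SVP, ωB97X-D/def2-TZVP//B3LYP-D3(BJ)/def2-SVP raises the barrier, counted from the reactant at its lowest located minimum, by 3.6 kcal/mol; both barriers are in electronic energy in the gas phase.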